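What happens to the atoms in `C/[C:7](=[N:4]\N)[CH2:8][CH2:3]O>>C[C:7]([N:4](N)[CH2:3]O)=[CH2:8]`, followed along the path, and how high is the climb?

Let us begin with what sits on each reacting atom. C7 carries a methyl group and is joined to C8 by a single bond and to N4 by a double bond. N4 carries an amino group. C8 is a methylene joined to C7 and C3. C3 is a methylene carrying the hydroxyl group. On the right of the arrow, C3 sits on N4 and C8 is a methylene end. So C3-N4 forms and C3-C8 breaks, while C8-C7 rises to a double bond and C7-N4 drops to a single bond. At the transition state the reacting atoms C3, N4, C7 and C8 form a ring of four atoms. For the numbers on these bonds, the bond orders are of Wiberg's kind, in the IAO basis.

Here is what a forecaster expected from the structures alone. The forecaster reasoned that no cation would stand ready to pull C3 across. It thought that the lone pair on N4 would have to rehybridize to take the new bond. It expected the carbon-nitrogen pi bond to be lost before the carbon-carbon pi bond was built. The forecaster judged the height of the barrier from these costs. The forecaster judged the trade of a carbon-nitrogen double bond for a carbon-carbon double bond to be uphill. It concluded that the transition state would lie past the midpoint and be late. It expected C3 to leave C8 sooner than it reached N4. It reasoned that the new bond to N4 would form only as the passage neared the product side. It expected one smooth stage with no shelf.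

Now let us follow the path. For the energies, energies are given in electronic energy at B3LYP-D3(BJ)/def2-SVP in the gas phase, unless something else is named, and a barrier is counted from the minimum at the reactant end of the path. Look at the two bonds at C3, namely C3-N4 and C3-C8. 24% into the stretch of the path in which the bonds change, the electronic energy at B3LYP-D3(BJ)/def2-SVP in the gas phase stands at 68.7 kcal/mol above the minimum at the reactant end of the path; C3-N4 is 2.39 Å long (bond order 0.07), C3-C8 is 2.22 Å long (0.74).

Where does the transition state lie? The transition state comes at 47% of the stretch of the path in which the bonds change. The height of that point comes out as a barrier in electronic energy above the minimum at the reactant end of the path at ωB97M-V/def2-TZVP//B3LYP-D3(BJ)/def2-SVP in the gas phase that comes to 93.9 kcal/mol. On the path itself there stands a barrier in electronic energy above the minimum at the reactant end of the path at B3LYP-D3(BJ)/def2-SVP in the gas phase that comes to 87.0 kcal/mol. The blind forecast of 55.0 kcal/mol for the barrier in electronic energy above the minimum at the reactant end of the path at B3LYP-D3(BJ)/def2-SVP in the gas phase was 32.0 kcal/mol too low. On the placing of that saddle point, the blind forecast that the transition state would be late does not hold: judged by how far the bond changes have come at the transition state, 50% on average (under 40% early, over 60% late), the transition state is central; the per cent of the stretch says where it lies on the way, which is another measure.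

Do the two bonds at C3 change together or one after the other? The blind forecast that C3-C8 would change before C3-N4 along the path holds: along the path C3-N4 lags behind C3-C8. C3-C8 is half changed at 40% of the stretch of the path in which the bonds change, and C3-N4 is half changed at 58% of that stretch. As for the shape of the whole passage, the blind forecast that the path would run in one stage holds: along the path the bonds change in one stage.

Now back to C3-N4 and C3-C8. 97% into the stretch of the path in which the bonds change, the electronic energy at B3LYP-D3(BJ)/def2-SVP in the gas phase stands at 31.7 kcal/mol above the minimum at the reactant end of the path; C3-N4 is 1.63 Å long (bond order 0.88), C3-C8 is 2.82 Å long (0.01). At 97% of that stretch the path is not yet at its end: the energy there lies 17.6 kcal/mol above the minimum at the product end of the path. The calculation gives a 14.1 kcal/mol reaction energy in electronic energy between the minima at the two ends of the path at B3LYP-D3(BJ)/def2-SVP in the gas phase.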